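How high is the barrier for this step, and how close did a forecast made from the structures alone come?

Begin with what the forecaster could see, and what it could not. It could see the drawn reaction and the bonds that change, and it could see none of the computed numbers. Here is the reaction: `O=C(N1N=C(c2cc3c(ccc[c:4]3[Cl:8])nc2C)C[C@H]1c1ccc(cc1)C)C.c1cccc[c:6]1[O-:3]>>Cc1nc2c([c:4](ccc2)[O:3][c:6]2ccccc2)cc1C1=NN([C@@H](C1)c1ccc(C)cc1)C(C)=O.[Cl-:8]`

Read it slowly. The substrate holds two fused six-membered rings, one of them with a ring nitrogen. That ring also carries a methyl group and a five-membered ring with two adjacent nitrogens, one of which bears an acetyl group. The other fused ring bears the chlorine. There C4 is the ring carbon bonded to Cl8. In the phenoxide, O3 is bonded to C6 and carries the negative charge. Between the two sides, C4-O3 forms and C4-Cl8 breaks, and chloride is the second product. The change drawn is an attack of an anion at an aromatic carbon that bears a halogen.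

Now think as the forecaster did. The forecaster reasoned that addition at C4 would spread negative charge around the ring and on toward the ring nitrogen. It judged C4 to be activated only moderately, over a long conjugated stretch. The forecaster expected no deep addition intermediate with a good leaving group in place. It pictured one concerted step, or one with a very shallow intermediate. It expected the carbon-oxygen bond to be largely formed and the carbon-chlorine bond to be clearly stretched at the transition state. The forecaster reasoned that the phenoxide was a soft and fairly weak nucleophile, so the transition state should come fairly late with respect to oxygen attachment. The forecaster argued that the contacts binding the two partners would be lost at a tight transition state. It expected that loss to count against the step, and it put figures on the barrier and on both bonds.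

Time to open the calculation. Geometries and energies come from a neural network potential named OrbMol v2. Gas-phase free energy (Grimme's treatment of low modes, at 298 K and 1 atm) is meant, measured from the two partners' complex, where nothing else is named. GFN2-xTB gave the Wiberg bond orders and the charges.

How high, then? This step has a 17.5 kcal/mol barrier. The blind guess of 24.0 kcal/mol for the barrier lies 6.5 kcal/mol over the calculated value. The step comes with a reaction energy of -20.2 kcal/mol between the path's two minima, with the products together as one complex. A single initial conformer underlies the barrier.

Take the new bond. The product side has C4-O3 at 1.37 Å in the path's last minimum, and the saddle point has C4-O3 at 1.81 Å in the transition structure. The guess of 1.82 Å for C4-O3 is 0.01 Å longer than the calculated value.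

Bond orders come next. The optimised structure has a bond order of 0.47 for C4-O3, a bond order of 0.90 for C4-Cl8 and a bond order of 1.19 for C6-O3. The phenoxide has given up charge at the saddle point, and the substrate has taken up charge at the transition state.

Now the bond to chlorine. The reactant side has C4-Cl8 at 1.74 Å at the reactant end of the path, and the saddle point has a C4-Cl8 separation of 1.79 Å at the saddle point. The forecast of 2.15 Å for C4-Cl8 is 0.36 Å longer than the calculated value. The potential was fitted to ωB97M-V with def2-TZVPD. One shift fitted to DFT on steps of this kind lowered the energy of the saddle point by three tenths of a kcal/mol.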